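Which bonds have to be made and broken in `C[Si](C)(C)[C:7]#[N+:8][O-:4].Cl[CH:1]=[CH2:3]>>C[Si](C)(C)[C:7]1=[N:8][O:4][CH2:3][C@@H:1]1Cl`? C7-C1 and O4-C3 are the two new bonds, and they tie the two ends of the alkene to the two ends of the C7, N8, O4 chain. No bond is drawn as broken outright. C1-C3 drops to a single bond, and C7-N8 is drawn triple on the left and double on the right. On the left N8 carries a formal positive charge and O4 a formal negative one; on the right both are neutral. C7 bears the trimethylsilyl group, C1 bears the chlorine, and C3 is the methylene end. The product ring holds five atoms: C7, N8, O4, C3 and C1.

The step drawn here, read from left to right, is a 1,3-dipolar cycloaddition of a nitrile oxide to an alkene.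

Where does the geometry of this step come from? The saddle point and the minima on both sides were optimised at B3LYP-D3(BJ)/def2-SVP, and at the saddle point the reacting atoms form a ring of five atoms. Every other level below is a single point on those structures.

How high is the saddle point, and how far does that number differ from level to level? One convention covers the energies from here on: unless the sentence names something else, read every energy as electronic energy at B3LYP-D3(BJ)/def2-SVP in the gas phase and every barrier as measured from the separated molecules. The geometry's own level yields a 14.5 kcal/mol barrier at B3LYP-D3(BJ)/def2-SVP in the gas phase, in electronic energy, above the separated molecules.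

What do the other levels give for the same saddle point? The calculation arrives at a 22.9 kcal/mol barrier at B3LYP/def2-SVP//B3LYP-D3(BJ)/def2-SVP in the gas phase, in electronic energy, above the separated molecules. A change of basis set brings a 13.9 kcal/mol barrier at B3LYP-D3(BJ)/6-31G(d)//B3LYP-D3(BJ)/def2-SVP in the gas phase, in electronic energy, above the separated molecules. Another functional with another basis set yields a 22.9 kcal/mol barrier at M06-2X/def2-TZVP//B3LYP-D3(BJ)/def2-SVP in the gas phase, in electronic energy, above the separated molecules. The last level of the series comes out with a 22.8 kcal/mol barrier at ωB97X-D/def2-TZVP//B3LYP-D3(BJ)/def2-SVP in the gas phase, in electronic energy, above the separated molecules.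

What separates the two ends of the step? The geometry's own level yields a reaction energy of -30.2 kcal/mol at B3LYP-D3(BJ)/def2-SVP in the gas phase, in electronic energy, between the separate, relaxed molecules of the two sides. Next in the series stands a reaction energy of -22.4 kcal/mol at B3LYP/def2-SVP//B3LYP-D3(BJ)/def2-SVP in the gas phase, in electronic energy, between the separate, relaxed molecules of the two sides. The change of basis set brings a reaction energy of -33.2 kcal/mol at B3LYP-D3(BJ)/6-31G(d)//B3LYP-D3(BJ)/def2-SVP in the gas phase, in electronic energy, between the separate, relaxed molecules of the two sides. The remaining two levels give a reaction energy of -30.4 kcal/mol at M06-2X/def2-TZVP//B3LYP-D3(BJ)/def2-SVP in the gas phase, in electronic energy, between the separate, relaxed molecules of the two sides and a reaction energy of -29.6 kcal/mol at ωB97X-D/def2-TZVP//B3LYP-D3(BJ)/def2-SVP in the gas phase, in electronic energy, between the separate, relaxed molecules of the two sides.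

How large is each difference in the barrier, level by level, in the same order?

With B3LYP-D3(BJ)/def2-SVP as the reference, B3LYP/def2-SVP//B3LYP-D3(BJ)/def2-SVP gives a barrier, counted from the separated molecules, that is 8.4 kcal/mol higher, in electronic energy in the gas phase. Next, with B3LYP-D3(BJ)/def2-SVP as the reference, B3LYP-D3(BJ)/6-31G(d)//B3LYP-D3(BJ)/def2-SVP moves the barrier, counted from the separated molecules, by no more than 0.6 kcal/mol, in electronic energy in the gas phase: the two values count as about the same. Then, with B3LYP-D3(BJ)/def2-SVP as the reference, M06-2X/def2-TZVP//B3LYP-D3(BJ)/def2-SVP gives a barrier, counted from the separated molecules, that is 8.4 kcal/mol higher, in electronic energy in the gas phase. Finally, with B3LYP-D3(BJ)/def2-SVP as the reference, ωB97X-D/def2-TZVP//B3LYP-D3(BJ)/def2-SVP gives a barrier, counted from the separated molecules, that is 8.3 kcal/mol higher, in electronic energy in the gas phase.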